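`N#C[C:11]1=[C:7](C#N)[C@@H:9]2[CH2:8][CH2:5][C@H:4]1[CH:2]=[C:1]2c1ccccc1Cl>>N#C[c:11]1[c:7](C#N)[cH:9][c:1](-c2ccccc2Cl)[cH:2][cH:4]1.[CH2:8]=[CH2:5]`

`N#C[C:11]1=[C:7](C#N)[C@H:9]2[CH2:8][CH2:5][C@@H:4]1[CH:2]=[C:1]2c1ccccc1>>N#C[c:11]1[c:7](C#N)[cH:9][c:1](-c2ccccc2)[cH:2][cH:4]1.[CH2:8]=[CH2:5]`

The pair shown is made of two reactions of a single class: from left to right as drawn, a retro-Diels-Alder loss of an alkene from a bicyclooctadiene to an arene each time.

Both reactions start from the same bicyclic skeleton, and both have ethene on the right-hand side. On the left-hand side, C9 and C4 are the bridgeheads, and three bridges join them: C7 and C11, doubly bonded, each carrying a cyano group; C1 and C2, also doubly bonded; and the methylene carbons C8 and C5. The right-hand side holds two molecules: ethene, made of C8 and C5, and a benzene ring with the atoms C9, C7, C11, C4, C2 and C1.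

Two bonds are gone on the right-hand side: C9-C8 and C4-C5. C5-C8 rises to a double bond. C9-C7, C9-C1, C11-C4 and C4-C2, single on the left-hand side, gain double-bond character in the benzene ring, where C7-C11 and C2-C1 are ring bonds in place of drawn double bonds.

The one change between the members lies in the aryl group on C1. The 2-chlorophenyl member has a chlorine atom on the ring carbon next to the one bonded to C1, and the phenyl member has a hydrogen atom there. The aryl group sits on C1 on both sides. C1 is an atom whose bonds change, C9-C1 and C2-C1, and it stands next to C9, which loses C9-C8. The chlorine atom is further off, with two carbons between it and C1. On the right-hand side, C1 is the benzene ring carbon opposite C11.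

Lower means more negative or less positive, and a lower member is named only where the two differ by more than 1.0 kcal/mol; reactants and products keep their gas-phase structures, and the solvent model is applied to these in a single-point calculation; a reaction energy is, for both members, the difference between the separate, relaxed molecules of the two sides, left-hand side subtracted from right-hand side; neither the kind of energy nor the level changes: each number is an electronic reaction energy at B3LYP-D3(BJ)/def2-SVP.

The 2-chlorophenyl member's reaction energy in the gas phase amounts to 6.1 kcal/mol, the phenyl member's to 4.3 kcal/mol; the two differ by 1.8 kcal/mol, with the phenyl member the lower.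

In a conductor-like polarizable continuum model of toluene, 5.6 kcal/mol is computed as the reaction energy of the 2-chlorophenyl member, 3.7 kcal/mol as that of the phenyl member; the difference comes to 1.9 kcal/mol, and the lower value belongs to the phenyl member.

The phenyl member's reaction energy less the 2-chlorophenyl member's equals the energy of an exchange on paper, in which the phenyl member's reaction runs forwards and the 2-chlorophenyl member's backwards.

The 2-chlorophenyl member's reaction energy shifts by -0.5 kcal/mol between the gas phase and the conductor-like model of toluene; the phenyl member's shifts by -0.6 kcal/mol; the difference reads -1.8 kcal/mol in the gas phase and -1.9 kcal/mol in the conductor-like model of toluene and so changes by 0.1 kcal/mol.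

For this class the count runs over 62 pairs, which draw on 62 reactions: a reaction energy shifts by 0.7 kcal/mol in the median, a difference by 0.1 kcal/mol (sizes only); eight in ten differences change by 0.3 kcal/mol at most; of 26 pairs with a lower member in the gas phase, that member is still the lower in the conductor-like model of toluene in 25, the other one in none, and the call is too close in 1; this pair was itself counted.

If the pair is a new one of this class, the difference in the gas phase is kept as the estimate in the conductor-like model of toluene, with 0.3 kcal/mol either way covering eight cases out of ten; in 25 of the 26 ranked pairs the lower member stays the same; for a single reaction energy the median shift is 0.7 kcal/mol, two times the difference's 0.1 kcal/mol or more; the 0.3 kcal/mol reflects how the differences scatter, not how accurate the continuum model is.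

This pair's own difference changes by 0.1 kcal/mol between the two settings, within the rule's 0.3 kcal/mol; and the phenyl member keeps the lower reaction energy from the gas phase to the conductor-like model of toluene.

How often such an estimate holds was counted on some computed cases of the class; for further cases it may hold less often.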